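`[CH2:9]=[N+:7]=[N-:1].CC(=O)N[C:6](C)=[CH2:5]>>CC(=O)N[C@:6]1(C)[N:1]=[N:7][CH2:9][CH2:5]1`

`[CH2:9]=[N+:7]=[N-:1].C[C:6]([N+](=O)[O-])=[CH2:5]>>C[C@@:6]1([N+](=O)[O-])[N:1]=[N:7][CH2:9][CH2:5]1`

The two reactions shown share their class: either one, taken from left to right as drawn, is a 1,3-dipolar cycloaddition of a diazo compound to an alkene.

The acetamido group on C6 of the acetamido member is a nitro group in the nitro member; on both sides of each reaction this group sits directly on C6, an atom whose bonds change, and is attached through its own nitrogen. In both members the left-hand side holds two separate molecules. One is diazomethane, the chain C9, N7, N1, with a methylene end at C9, a formal positive charge on N7 and a formal negative charge on N1. The other is an alkene: its terminal methylene carbon C5 is double-bonded to C6, which also bears a methyl group. The right-hand side holds one molecule, with a five-membered ring made up of C6, N1, N7, C9 and C5. The formal charges on N7 and N1 are gone there. Two bonds form, C9-C5 and N1-C6, and these close the ring. C9-N7 drops to a single bond. C5-C6 drops to a single bond as well. In the product C5 and C9 are ring methylene carbons, and C6 is a ring carbon bonded to N1, C5, the methyl group and the varied group.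

Lower means further towards the negative; at 1.0 kcal/mol or less apart, two reaction energies are too close to call; only the kind of energy changes; level and medium stay B3LYP-D3(BJ)/def2-SVP and the gas phase; a reaction energy is, for both members, the difference between the separate, relaxed molecules of the two sides, left-hand side subtracted from right-hand side; reactants and products keep the structures optimised at B3LYP-D3(BJ)/def2-SVP, where their harmonic frequencies are computed as well; the conditions behind a free energy are an ideal gas at 1 atm for each molecule, and 298.15 K; where two molecules become one, the free motion of two is traded for vibration in one, and the entropy so lost puts the reaction energy in free energy above the electronic one.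

In electronic energy the reaction energy of the acetamido member is -33.7 kcal/mol and that of the nitro member -33.6 kcal/mol; with a difference of 0.1 kcal/mol no lower member is named.

In free energy, -14.5 kcal/mol is computed as the reaction energy of the acetamido member, -15.8 kcal/mol as that of the nitro member: a difference of 1.3 kcal/mol, and the nitro member lies lower.

Run the nitro member's reaction forwards and the acetamido member's backwards, on paper: the energy of that exchange is the nitro member's reaction energy less the acetamido member's.

From electronic energy to free energy, +19.2 kcal/mol is the shift of the acetamido member's reaction energy and +17.8 kcal/mol that of the nitro member's; the difference reads +0.1 kcal/mol in electronic energy and -1.3 kcal/mol in free energy and so changes by 1.4 kcal/mol.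

From 150 reactions of this class 132 pairs were formed and counted: one reaction energy shifts by 17.9 kcal/mol and a pair's difference by 0.4 kcal/mol (median sizes); in eight pairs out of ten the difference changes by 0.8 kcal/mol at most; ranking is possible in electronic energy for 92 pairs: in free energy the ranking comes out the same in 81, opposite in none, too close to call in 11; this pair was itself counted.

For one more pair from the class, take the difference in free energy to be its value in electronic energy: within 0.8 kcal/mol of that value eight times out of ten; the ranking is kept in 81 of 92 ranked pairs; the 0.4 kcal/mol of a difference compares with 17.9 kcal/mol for a reaction energy on its own: at least double; the accuracy of the harmonic treatment is not what these counts test.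

Held against that rule, this pair's difference changes by 1.4 kcal/mol, outside the rule's 0.8 kcal/mol; the call is too close in electronic energy; in free energy the lower reaction energy belongs to the nitro member.

How often such an estimate holds was counted on some computed cases of the class; for further cases it may hold less often.

B3LYP-D3(BJ)/def2-SVP puts the electronic reaction energies too high: on the same geometries ωB97M-V/def2-TZVP gives -40.8 kcal/mol for the acetamido member and -39.2 kcal/mol for the nitro member. By those values the acetamido member has the lower reaction energy. In free energy, by the same corrections as above, they become -21.6 kcal/mol for the acetamido member and -21.4 kcal/mol for the nitro member, so there the two reaction energies are too close to rank.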